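Seeing `C[C:6](=O)[O:1]/[C:3](C)=[C:5](/C(F)(F)F)[C:4](C(F)(F)F)=[O:7]>>C[C:6](=O)[O:7]/[C:4](C(F)(F)F)=[C:5](/C(F)(F)F)[C:3](C)=[O:1]`, the forecaster thought of an acyl transfer with C6 bound in part to both oxygens.

As drawn, from left to right, this step is a 1,5-shift of an acyl group between the two oxygens of an enol ester of a 1,3-dicarbonyl compound.

In the drawing of the reactant, O1 links the acetyl carbon C6 to C3, and C3 also bears a methyl group. C3 is double-bonded to C5, which carries one trifluoromethyl group. C4 carries the other trifluoromethyl group and is the carbonyl carbon, with O7 as its oxygen. The product side mirrors this arrangement: O7 now links C6 to C4, C4 is double-bonded to C5, and C3 has become a carbonyl carbon with O1 as its oxygen. The trifluoromethyl groups stay on C4 and C5, and the methyl group stays on C3. Neither side carries a formal charge. As drawn, O1-C6 breaks and O7-C6 forms, C4-C5 rises to a double bond, and C3-O1 rises to a double bond, while C5-C3 and O7-C4 each drop to a single bond.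

The forecaster reasoned that the trifluoromethyl group on C4 would make O7 a poor nucleophile. It reasoned that this would slow the attack on C6 and push the barrier up. The forecaster judged that even an uncatalysed neutral shift with no such penalty should have a real barrier. The forecaster thought that a ketone bearing a trifluoromethyl group would prefer to be masked as an enol derivative. Trading that ketone for a methyl ketone should therefore leave the product somewhat more stable than the reactant. A modestly exothermic step was expected to put the transition state early, on the reactant side. The forecaster concluded that O1-C6 should be stretched yet remain shorter than O7-C6 at that point.

The calculation comes next, beginning with the geometry. Between the two ends of the path it locates a saddle point with a single imaginary frequency of 334i cm-1. O7-C6 makes up 48% of the stretching of the two forming and breaking bonds in the imaginary mode, and O1-C6 makes up 52% of the stretching of the two forming and breaking bonds in the imaginary mode.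

The bond that has to break is O1-C6. Along the path, the structure starts from O1-C6 measuring 1.39 Å at the reactant end of the path and reaches O1-C6 measuring 1.79 Å at the transition state. The forecast of 1.85 Å for O1-C6 came out 0.06 Å too long, which counts as a hit.

Its partner, the bond that has to form, is O7-C6. For this bond the path is read backward. Its end point has O7-C6 measuring 1.40 Å at the product end of the path, and the saddle point has O7-C6 measuring 1.77 Å at the transition state. For this forming contact, the forecast of 2.05 Å for O7-C6 came out 0.28 Å too long. Set side by side, O7-C6 at the transition state, 1.77 Å, and O1-C6, 1.79 Å, are about the same.

Distances are one description of this structure, and there is a second. The bond orders are of Wiberg's kind, in the IAO basis and the charges are IAO charges, at B3LYP-D3(BJ)/def2-SVP. At the two bonds to C6, the saddle point has a bond order of 0.43 for O7-C6 at the transition state and a bond order of 0.42 for O1-C6. The carbon-carbon pair of the framework shows a bond order of 1.36 for C4-C5 and a bond order of 1.24 for C5-C3. The carbon-oxygen pair shows a bond order of 1.49 for C3-O1 and a bond order of 1.44 for O7-C4.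

The charges at the three reacting centres can be compared in the same way. For the migrating carbon, a charge of 0.54 e on C6 at the reactant end of the path stands beside a charge of 0.55 e on C6 at the transition state. For the departing oxygen, a charge of -0.33 e on O1 at the reactant end of the path stands beside a charge of -0.37 e on O1 at the transition state. For the receiving oxygen, a charge of -0.36 e on O7 at the reactant end of the path stands beside a charge of -0.37 e on O7 at the transition state.

The remaining question for this structure is its place along the path. O7-C6 stands at 45% of its change in bond order, and O1-C6 stands at 57% of its change in bond order. On average the two forming and breaking bonds stand at 51% of their change in bond order. The step has a synchronicity of 0.88 at the transition state. The blind forecast that the transition state would be early does not hold: this is a central transition state.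

Energy comes at the end of this account. What follows is electronic energy at ωB97M-V/def2-TZVP on geometries from B3LYP-D3(BJ)/def2-SVP in the gas phase wherever nothing else is named, with each barrier counted from the reactant at its lowest located minimum. Between the two sides the calculation places a reaction energy in electronic energy between the separate, relaxed molecules of the two sides at ωB97M-V/def2-TZVP//B3LYP-D3(BJ)/def2-SVP in the gas phase that comes to 1.4 kcal/mol. The forecast that the product would be somewhat more stable than the reactant does not hold at this level. For the climb to the saddle point, the calculation gives a barrier of 13.9 kcal/mol in electronic energy above the reactant at its lowest located minimum at ωB97M-V/def2-TZVP//B3LYP-D3(BJ)/def2-SVP in the gas phase. The blind forecast of 27.0 kcal/mol for the barrier in electronic energy above the reactant at its lowest located minimum at ωB97M-V/def2-TZVP//B3LYP-D3(BJ)/def2-SVP in the gas phase came out 13.1 kcal/mol too high.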